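Look at the two molecules as drawn before anything else. The ketone `CC1C[C:4](C)(O)[C:7]1=O` is a ring of four carbon atoms. C7 is the carbonyl carbon. Its ring neighbour C4 bears a methyl group and a hydroxyl group and has no hydrogen of its own. The other molecule is water, `[OH2:8]`. What must happen to reach `CC(C[CH:4](C)O)[C:7](=O)[OH:8]`? Two bonds form and two bonds break. C7-O8 forms, which makes C7 the carbon of a carboxylic acid group. C4-H8 forms, which gives C4 its hydrogen. O8-H8 breaks in the water, and C4-C7 breaks, so the ring opens to a chain. At the transition state the reacting atoms C4, C7, O8 and H8 form a ring of four atoms.

What would you expect from the drawing alone? A forecaster who saw only the structures reasoned as follows. The forecaster judged C4 to be a poor place for negative charge, since neither of its two groups could spread such charge. It reasoned that opening the small ring should help the step along. The forecaster thought that adding water to a ketone with no acid or base at hand would be costly all the same, so it expected a demanding climb. The forecaster pictured O8 moving toward C7 and the ring bond giving way as that contact grew. It reasoned that C4 could accept H8 only once the ring bond had largely gone, so the ring bond should change before the bond in the water. The forecaster concluded that the saddle point would be late, with the proton in flight. It expected a path in two stages through that one saddle point, addition with cleavage and then proton transfer.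

Now walk the path with me. Two conventions come at the start: what follows is electronic energy at B3LYP-D3(BJ)/def2-SVP in the gas phase wherever nothing else is named, with each barrier counted from the complex of the two partners, and by bond order is meant the Wiberg bond order in the IAO basis, by charge the IAO charge.

Where do the four atoms stand on the reactant side of the stretch? Keep your eye on the ring bond and on the contact between the water oxygen and the carbonyl carbon: 24% into the stretch of the path in which the bonds change, the electronic energy at B3LYP-D3(BJ)/def2-SVP in the gas phase stands at 39.5 kcal/mol above the complex of the two partners; C4-H8 is 1.95 Å long (bond order 0.04), C7-O8 is 1.95 Å long (0.24), O8-H8 is 0.98 Å long (0.79), C4-C7 is 1.87 Å long (0.69).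

Where along this stretch is the top? In the calculation, the transition state lies at 45% of the stretch of the path in which the bonds change. On the character of that saddle point, the blind forecast that the transition state would be late does not hold: judged by how far the bond changes have come, the transition state is central. How high is it? The climb comes out as a barrier of 57.7 kcal/mol in electronic energy above the complex of the two partners at B3LYP-D3(BJ)/def2-SVP in the gas phase. On the same geometries the second method gives a barrier of 62.9 kcal/mol in electronic energy above the complex of the two partners at ωB97M-V/def2-TZVP//B3LYP-D3(BJ)/def2-SVP in the gas phase. The blind forecast of 52.0 kcal/mol for the barrier in electronic energy above the complex of the two partners at B3LYP-D3(BJ)/def2-SVP in the gas phase was 5.7 kcal/mol too low.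

How do the bonds compare at the top? There C4-C7 is further along than C4-H8 at the transition state, and at the transition state, C4-C7 is further along than C7-O8. For the ring bond and the bond in the water you can read off the halfway marks: C4-C7 is half changed at 42% of the stretch of the path in which the bonds change, while O8-H8 is half changed at 45% of that stretch. As for the sequence of these two, the blind forecast that C4-C7 would change before O8-H8 along the path stays open: the calculation does not settle it.

Does the path pause anywhere on its way? Regarding its shape, the forecast that the path would run in two stages does not hold: the path runs in one stage.

Now go past the top and look at the hydrogen on C4 and at what remains between C4 and C7: 74% into the stretch of the path in which the bonds change, the electronic energy at B3LYP-D3(BJ)/def2-SVP in the gas phase stands at 22.9 kcal/mol above the complex of the two partners; C4-H8 is 1.09 Å long (bond order 0.76), C7-O8 is 1.61 Å long (0.79), O8-H8 is 1.69 Å long (0.04), C4-C7 is 2.24 Å long (0.07).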